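I start with what the forecaster could see, and what not. It could see the two structures, the list of bonds that change, the method and the question. It could see no energy, no length and no bond order from the calculation. I put myself in the same place for a moment.

The reactant is `CCC/[CH:9]=[CH:2]/[O:1][CH2:5]/[CH:3]=[CH:4]\C`. The product is `CCC[C@@H:9]([C@@H:4](C)[CH:3]=[CH2:5])[CH:2]=[O:1]`. I walk along the chain of reacting atoms. C9 is doubly bonded to C2. C2 is joined to O1. O1 is joined to the methylene carbon C5. C5 is joined to C3, and C3 is doubly bonded to C4. That makes six atoms in a row. C9 carries a propyl group. C4 carries a methyl group. In the product C9-C4 is a new bond, and O1-C5 is lost. C2-O1 rises to a double bond, and C5-C3 rises to a double bond. C9-C2 drops to a single bond, and C3-C4 drops to a single bond. The vinyl ether end has become an aldehyde. At the saddle point the reacting atoms form a ring of six atoms, a chair.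

Now the forecast. The forecaster reasoned that the step trades a carbon-carbon double bond and a carbon-oxygen single bond for a carbon-oxygen double bond. It reasoned that the step should therefore be strongly exergonic, and that the transition state should sit on the early side of the path. On the lengths, the forecaster expected cleavage to run ahead of formation. The breaking carbon-oxygen bond should then be considerably stretched, while the new carbon-carbon bond should still be long. The forecaster thought the two alkyl groups at the joining ends would lengthen the forming bond a little. For the barrier, the forecaster assumed an entropic cost for the ordered cyclic arrangement. It expected a small further penalty from the alkyl groups.

That is the forecast. Now I go through the calculation, one item at a time, and I begin with geometry.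

I take the forming bond. The optimised saddle point has a C9-C4 distance of 2.39 Å at the transition state. At the far side stands a C9-C4 distance of 1.57 Å at the product end of the path. On this length, the blind forecast of 2.25 Å for C9-C4 at the transition state is 0.14 Å shorter than the calculated value and counts as a hit.

I turn to the breaking bond. It sets out from an O1-C5 distance of 1.42 Å at the reactant end of the path. The calculation finds an O1-C5 distance of 1.96 Å at the transition state. The forecast of 1.95 Å for O1-C5 is 0.01 Å shorter than the calculated value and counts as a hit.

Is this a true saddle point? The frequency analysis shows a single imaginary frequency of 401i cm-1. In that motion, of the stretching of the two forming and breaking bonds in the imaginary mode, O1-C5 makes up 59%.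

How high is the climb? I need a convention before any energy: energies are given in free energy (harmonic, 1 atm) at PBE0-D3(BJ)/def2-TZVP//B3LYP-D3(BJ)/def2-SVP in the gas phase, unless something else is named, and a barrier is counted from the reactant at its lowest located minimum. The rearrangement comes with a reaction energy of -14.2 kcal/mol in free energy (harmonic, 1 atm) between the separate, relaxed molecules of the two sides at PBE0-D3(BJ)/def2-TZVP//B3LYP-D3(BJ)/def2-SVP in the gas phase. For the climb itself I find a barrier of 29.2 kcal/mol in free energy (harmonic, 1 atm) above the reactant at its lowest located minimum at PBE0-D3(BJ)/def2-TZVP//B3LYP-D3(BJ)/def2-SVP in the gas phase. As to that height, the blind forecast of 29.0 kcal/mol for the barrier in free energy (harmonic, 1 atm) above the reactant at its lowest located minimum at PBE0-D3(BJ)/def2-TZVP//B3LYP-D3(BJ)/def2-SVP in the gas phase lies 0.2 kcal/mol under the calculated value and counts as a hit.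

One question is left. Where on the path does the saddle point stand? For that I need a measure of how far each bond has changed. A word on the measure: the bond orders are of Wiberg's kind, in the IAO basis and the charges are IAO charges, at B3LYP-D3(BJ)/def2-SVP. The computed values are C9-C4 with a bond order of 0.28 at the transition state and O1-C5 with a bond order of 0.41. Read as progress, C9-C4 has covered 30% of the way to its product bond order, and O1-C5 has covered 57% of the way to its product bond order. Over both bonds, the two forming and breaking bonds have made 43% of their change in bond order on average. Concerning the position, the blind forecast that the transition state would be early does not hold: the transition state is central.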